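`C[C:5]1=[C:1](c2cccc(Cl)c2)[N:2](C)[C:9](=[O:7])[C:6]1=O`

Begin at the reactant end, where all the ring bonds stand as drawn. The reactant is a five-membered ring made of C5, C1, N2, C9 and C6. C5 carries a methyl group and is double-bonded to C1, which carries the chlorophenyl group. N2 carries the other methyl group. Beside N2 sit two carbonyl carbons, side by side: C9, double-bonded to O7, and C6, with an oxygen of its own.

The change as drawn is `C[C:5]1=[C:1](c2cccc(Cl)c2)[N:2](C)[C:9](=[O:7])[C:6]1=O>>C[C:5](/[C:1](c1cccc(Cl)c1)=[N:2]/C)=[C:6]=O.[C-:9]#[O+:7]`.

The step drawn here, read from left to right, is a loss of carbon monoxide from a pyrrole-2,3-dione to an imidoylketene.

Now read the two sides against each other. One molecule gives two. C9 leaves with O7 as carbon monoxide, so C9 has to give up both of its ring bonds: N2-C9 breaks and C9-C6 breaks. The bond C9-O7 stays in one piece, going from the carbonyl group of the ring to the bond of carbon monoxide. Four of the five ring atoms stay behind in an open chain. In that chain, N2-C1 rises to a double bond, C5-C1 drops to a single bond and C6-C5 rises to a double bond. The chlorophenyl group, both methyl groups and the oxygen on C6 stay where they are drawn.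

In what comes next, energies are given in electronic energy at B3LYP-D3(BJ)/def2-SVP in the gas phase, unless something else is named, and a barrier is counted from the minimum at the reactant end of the path. Likewise, charges are IAO charges and bond orders are Wiberg bond orders in the IAO basis.

C9 is the atom to follow along the path. Take it with its two ring neighbours, N2 and C6. In the calculation, at 3% of the stretch of the path in which the bonds change the electronic energy at B3LYP-D3(BJ)/def2-SVP in the gas phase is 11.1 kcal/mol above the minimum at the reactant end of the path, with N2-C9 at 1.41 Å (bond order 1.09), C9-C6 at 1.71 Å (0.78).

Where does the transition state lie? The transition state lies at 58% of the stretch of the path in which the bonds change.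

How high does it stand? The calculation finds a barrier in electronic energy above the minimum at the reactant end of the path at B3LYP-D3(BJ)/def2-SVP in the gas phase that comes to 50.3 kcal/mol. Beside it stands a barrier in electronic energy above the minimum at the reactant end of the path at ωB97M-V/def2-TZVP//B3LYP-D3(BJ)/def2-SVP in the gas phase that comes to 47.6 kcal/mol.

How far have the bond changes come at that point? Judged by how far the bond changes have come at the transition state, 74% on average (under 40% early, over 60% late), the transition state is late; the per cent of the stretch says where it lies on the way, which is another measure.

The path runs in one stage.

Past the top of the climb, C9 is the atom to look at again, with N2 on one side and C6 on the other. Here, at 75% of the stretch of the path in which the bonds change the electronic energy at B3LYP-D3(BJ)/def2-SVP in the gas phase is 48.9 kcal/mol above the minimum at the reactant end of the path, with N2-C9 at 2.29 Å (bond order 0.19), C9-C6 at 2.52 Å (0.10).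

At 75% of that stretch the path is not yet at its end: the energy there lies 7.6 kcal/mol above the minimum at the product end of the path.

The step as a whole carries a 41.3 kcal/mol reaction energy in electronic energy between the minima at the two ends of the path at B3LYP-D3(BJ)/def2-SVP in the gas phase. With the geometries unchanged, a better level, ωB97M-V/def2-TZVP, gives this step a reaction energy of +32.2 kcal/mol.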